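Start with what the drawing alone shows. The benzyl member is drawn as `C[B:9](Cc1ccccc1)[CH2:4][C:1]#[N:6]>>C[B:9](Cc1ccccc1)[N:6]=[C:1]=[CH2:4]`. B9 carries a methyl group, a benzyl group and a methylene carbon, C4; C4 is joined to C1, and C1 holds N6, the nitrogen of the cyano group, by a triple bond. Boron moves from carbon to nitrogen: B9-N6 forms, B9-C4 breaks, C4-C1 rises to a double bond, and C1-N6 drops to a double bond. The 4-nitrophenyl member is drawn as `C[B:9](c1ccc([N+](=O)[O-])cc1)[CH2:4][C:1]#[N:6]>>C[B:9](c1ccc([N+](=O)[O-])cc1)[N:6]=[C:1]=[CH2:4]`. Here the 4-nitrophenyl group stands on B9 in the place of the benzyl group, and the methyl group, C4, C1 and N6 stay as they were. The benzyl group reaches B9 through a methylene carbon, the 4-nitrophenyl group through a ring carbon. The one change therefore sits directly on B9, the atom where one bond forms and one breaks.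

A careful reader has to keep three questions apart. Does the swap touch the barrier, and by how much? Does it touch the bonds at B9 at the transition state, and which of them? Does it touch where the step ends? Each needs its own number.

Energies come with a convention, and it has to be stated: the setting, unless another is named: electronic energy, ωB97M-V/def2-TZVP//B3LYP-D3(BJ)/def2-SVP, the gas phase, with a barrier measured from the reactant at its lowest located minimum. With that in hand, the barrier can be asked for in both members. From the 4-nitrophenyl member to the benzyl member the barrier in electronic energy above the reactant at its lowest located minimum at ωB97M-V/def2-TZVP//B3LYP-D3(BJ)/def2-SVP in the gas phase goes up by 2.3 kcal/mol, from 25.0 kcal/mol to 27.3 kcal/mol.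

A gap in barrier leaves the transition states themselves open. Take B9-C4, the bond that breaks. B9-C4 at the transition state of the benzyl member, 2.11 Å, is longer than that bond at the transition state of the 4-nitrophenyl member, 2.07 Å. The forming bond has to be set beside it. The optimised structures show lengths of 1.68 Å for B9-N6 and 2.11 Å for B9-C4 at the transition state of the benzyl member and lengths of 1.69 Å for B9-N6 and 2.07 Å for B9-C4 at the transition state of the 4-nitrophenyl member.

Distances alone leave open how far each bond has come in its change, and that term needs pinning down: by bond order is meant the Wiberg bond order in the IAO basis, at B3LYP-D3(BJ)/def2-SVP. The two members are about the same in the B9-N6 distance, the share of its change in bond order that B9-N6 has made and the share of its change in bond order that B9-C4 has made, all at the transition state. Where on the path does each transition state stand, then? The transition state is central in both members.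

A barrier speaks only of the way up. What of the product, set against its own reactant? The reaction energy in electronic energy between the reactant and the product, each at its lowest located minimum at ωB97M-V/def2-TZVP//B3LYP-D3(BJ)/def2-SVP in the gas phase for the benzyl member, 1.4 kcal/mol, is higher than that for the 4-nitrophenyl member, -1.8 kcal/mol.

One check remains for a sceptic: what does the barrier comparison look like with the energies taken from the method that made the geometries? The barrier in electronic energy above the reactant at its lowest located minimum at B3LYP-D3(BJ)/def2-SVP in the gas phase for the benzyl member, 26.8 kcal/mol, is higher than that for the 4-nitrophenyl member, 25.4 kcal/mol.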